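In the reaction `c1ccc(C[NH2+:4][BH3-:9])cc1.C[N:1]=[CH2:6]>>c1ccc(C[NH:4][BH2:9])cc1.C[NH:1][CH3:6]`, a benzyl group sits on N4 and a methyl group sits on N1. The step drawn here, read from left to right, is a transfer of two hydrogens from an amine borane to an imine. In the amine borane, N4 carries a formal positive charge and two hydrogens, one of them H4, and it is bonded to B9, which carries a formal negative charge and three hydrogens, one of them H9. In the imine, N1 is joined by a double bond to C6, a methylene end. H4-N4 breaks and H4-N1 forms: H4 passes from N4 to N1. B9-H9 breaks and H9-C6 forms: H9 passes from B9 to C6. C6-N1 drops to a single bond. C6 then carries three hydrogens, and N1 carries the former H4 as its one hydrogen. In the boron-containing product, N4 bears one hydrogen beside the benzyl group and B9, B9 bears two hydrogens, and neither atom carries a formal charge. The level is B3LYP-D3(BJ)/def2-SVP throughout, and the kind of energy is electronic; a barrier is counted from the separated molecules; the structures are the gas-phase ones throughout, and a solvent model is laid on them in single-point calculations. This step's barrier is 5.3 kcal/mol in the gas phase and 13.9 kcal/mol in a conductor-like polarizable continuum model of acetonitrile, and the shift is +8.6 kcal/mol. Across the 117 steps counted in this class, the median of the shifts is +9.4 kcal/mol, and +6.9 kcal/mol to +11.1 kcal/mol is the span of eight in ten; this step belongs to those counted and lies within that span. As for a further step of this class, add 9.4 kcal/mol to the value in the gas phase, and the result estimates that step's barrier in the conductor-like model of acetonitrile, the margin being 2.5 kcal/mol, the span's greatest distance from the median; the margin tells how well the one medium's barrier can stand in for the other's, nothing on the continuum model's accuracy. For the step at hand, 5.3 kcal/mol plus 9.4 kcal/mol gives 14.7 kcal/mol; computed in the conductor-like model of acetonitrile, the barrier is 13.9 kcal/mol; the two lie 0.8 kcal/mol apart, inside the margin; without the 9.4 kcal/mol of the rule the gap is 8.6 kcal/mol. B3LYP-D3(BJ)/def2-SVP puts this step's gas-phase barrier too low: on the same geometries ωB97M-V/def2-TZVP gives 14.0 kcal/mol.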